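`CC(C)/[CH:6]=[S+:1]/[O-:9].C/[CH:4]=[CH:5]\C(F)(F)F`

C6 carries an isopropyl group and is double-bonded to S1, which in turn bears O9; S1 is drawn with a positive charge and O9 with a negative one. In the alkene, C4 carries a methyl group and C5 a trifluoromethyl group, and the two groups are drawn cis across the double bond.

What do these two molecules do? The reaction as drawn is `CC(C)/[CH:6]=[S+:1]/[O-:9].C/[CH:4]=[CH:5]\C(F)(F)F>>CC(C)[C@@H:6]1[S:1][O:9][C@@H:4](C)[C@H:5]1C(F)(F)F`.

As drawn, from left to right, this step is a 1,3-dipolar cycloaddition of a sulfine (a thiocarbonyl oxide) to an alkene.

The new bonds are C6-C5 and O9-C4. C6-S1 drops to a single bond, and C5-C4 drops to a single bond. The product has a five-membered ring of C6, S1, O9, C4 and C5.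

How high should the climb be, and how far down should the step go? The forecaster reasoned that substituents on both ends of the cis alkene would raise the barrier. The isopropyl group on C6 was expected to add further cost. The forecaster argued that deforming the alkene and bending the sulfine would also have to be paid for. The forecaster judged that trading two pi bonds for a new carbon-carbon bond and a new carbon-oxygen bond would be favourable. The new ring, the weak sulfur-oxygen single bond and three adjacent substituents should take some of that back.

What is the height of the barrier? Throughout, energies are given in electronic energy at ωB97M-V/def2-TZVP//B3LYP-D3(BJ)/def2-SVP in the gas phase, unless something else is named, and a barrier is counted from the separated molecules. The calculation finds a barrier in electronic energy above the separated molecules at ωB97M-V/def2-TZVP//B3LYP-D3(BJ)/def2-SVP in the gas phase that comes to 17.4 kcal/mol.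

The blind forecast of 23.0 kcal/mol for the barrier in electronic energy above the separated molecules at ωB97M-V/def2-TZVP//B3LYP-D3(BJ)/def2-SVP in the gas phase lies 5.6 kcal/mol over the calculated value.

Does that number stay put when the kind of energy changes? Next comes a barrier in electronic energy with zero-point energy above the separated molecules at ωB97M-V/def2-TZVP//B3LYP-D3(BJ)/def2-SVP in the gas phase that comes to 18.9 kcal/mol. The enthalpy of activation is the enthalpy of the saddle point minus that of the starting molecules, with zero-point and thermal energy included at each end. For this step the enthalpy column has a barrier in enthalpy above the separated molecules at ωB97M-V/def2-TZVP//B3LYP-D3(BJ)/def2-SVP in the gas phase that comes to 18.3 kcal/mol. The free-energy treatment brings a barrier in free energy (harmonic, 1 atm) above the separated molecules at ωB97M-V/def2-TZVP//B3LYP-D3(BJ)/def2-SVP in the gas phase that comes to 32.9 kcal/mol. The Grimme treatment of the low modes yields a barrier in free energy (low modes after Grimme, 1 atm) above the separated molecules at ωB97M-V/def2-TZVP//B3LYP-D3(BJ)/def2-SVP in the gas phase that comes to 33.3 kcal/mol. For the standard state, the calculation has a barrier in free energy (harmonic, 1 M) above the separated molecules at ωB97M-V/def2-TZVP//B3LYP-D3(BJ)/def2-SVP in the gas phase that comes to 31.0 kcal/mol and a barrier in free energy (low modes after Grimme, 1 M) above the separated molecules at ωB97M-V/def2-TZVP//B3LYP-D3(BJ)/def2-SVP in the gas phase that comes to 31.4 kcal/mol.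

Where does the count begin? From a second zero the saddle point stands at a barrier in electronic energy above the complex of the two partners at ωB97M-V/def2-TZVP//B3LYP-D3(BJ)/def2-SVP in the gas phase that comes to 22.6 kcal/mol. Beside it stands a barrier in free energy (low modes after Grimme, 1 atm) above the complex of the two partners at ωB97M-V/def2-TZVP//B3LYP-D3(BJ)/def2-SVP in the gas phase that comes to 25.0 kcal/mol.

Where does the step lead?

The path has a reaction energy of -33.0 kcal/mol in electronic energy between the minima at the two ends of the path at ωB97M-V/def2-TZVP//B3LYP-D3(BJ)/def2-SVP in the gas phase.

The same path has a reaction energy of -37.3 kcal/mol in electronic energy between the minima at the two ends of the path at B3LYP-D3(BJ)/def2-SVP in the gas phase.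

The two sides have a reaction energy of -38.2 kcal/mol in electronic energy between the separate, relaxed molecules of the two sides at ωB97M-V/def2-TZVP//B3LYP-D3(BJ)/def2-SVP in the gas phase.

The blind forecast of -30.0 kcal/mol for the reaction energy in electronic energy between the separate, relaxed molecules of the two sides at ωB97M-V/def2-TZVP//B3LYP-D3(BJ)/def2-SVP in the gas phase lies 8.2 kcal/mol over the calculated value.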